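`CC(C)(C)O[C:1]1=[C:6](F)[C:3](=[O:2])[C:7](=[O:10])[O:8]1`

Groups first, straight from the drawing. The ring has five members: C1, C6, C3, C7 and O8. C1 bears the tert-butoxy group and O8, and it is double-bonded to C6. C6 bears the fluorine. C3 is a ketone carbon with O2 on it, and C7 is the neighbouring carbonyl carbon with O10, closing the ring through O8. Two carbonyl groups therefore stand side by side, and the tert-butoxy oxygen sits on the ring carbon that also holds O8.

The step as drawn: `CC(C)(C)O[C:1]1=[C:6](F)[C:3](=[O:2])[C:7](=[O:10])[O:8]1>>CC(C)(C)O[C:1]([C:6](F)=[C:3]=[O:2])=[O:8].[C-:7]#[O+:10]`

The step drawn here, read from left to right, is a loss of carbon monoxide from a furan-2,3-dione to an alpha-oxoketene.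

Reading the two sides against each other: C7 leaves with O10 as carbon monoxide, so O8-C7 and C7-C3 both break, and C7-O10 rises to a triple bond. In the open-chain product O8-C1 rises to a double bond, which gives the ester carbonyl. C3-C6 rises to a double bond, and C6-C1 drops to a single bond. C3 ends up as the central carbon of the ketene, between C6 and O2.

From the structures alone, what should it cost? The forecaster reasoned that the tert-butoxy group would feed electron density toward C6 and C3 and would weaken C7-C3. It thought the fluorine on C6 should not raise the barrier much. The forecaster reasoned that the barrier would come from two bonds lengthening at once while the ketene would be only partly formed. For the overall balance, the forecaster judged that the strong carbon monoxide bond and the new ester should roughly offset the cost of the ketene and of the two broken sigma bonds. It expected the electronic energy change to be close to neutral and slightly downhill.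

So how high is the climb? Here the level is ωB97M-V/def2-TZVP//B3LYP-D3(BJ)/def2-SVP in the gas phase, energies are told in electronic energy and a barrier is measured from the reactant at its lowest located minimum, save where something else is named. Bare electronic energy gives a 20.5 kcal/mol barrier at ωB97M-V/def2-TZVP//B3LYP-D3(BJ)/def2-SVP in the gas phase, in electronic energy, above the reactant at its lowest located minimum. For the height of that saddle point, the blind forecast of 31.0 kcal/mol for the barrier in electronic energy above the reactant at its lowest located minimum at ωB97M-V/def2-TZVP//B3LYP-D3(BJ)/def2-SVP in the gas phase came out 10.5 kcal/mol too high.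

Now the other kinds of energy, one at a time. With zero-point energy the climb comes out as a 17.9 kcal/mol barrier at ωB97M-V/def2-TZVP//B3LYP-D3(BJ)/def2-SVP in the gas phase, in electronic energy with zero-point energy, above the reactant at its lowest located minimum. Enthalpy is next, with an 18.6 kcal/mol barrier at ωB97M-V/def2-TZVP//B3LYP-D3(BJ)/def2-SVP in the gas phase, in enthalpy, above the reactant at its lowest located minimum. The harmonic free energy gives a 17.3 kcal/mol barrier at ωB97M-V/def2-TZVP//B3LYP-D3(BJ)/def2-SVP in the gas phase, in free energy (harmonic, 1 atm), above the reactant at its lowest located minimum. Treating the low modes after Grimme gives a 17.4 kcal/mol barrier at ωB97M-V/def2-TZVP//B3LYP-D3(BJ)/def2-SVP in the gas phase, in free energy (low modes after Grimme, 1 atm), above the reactant at its lowest located minimum.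

The standard state of a free energy is the reference at which each species is counted, for dissolved species a fixed molar concentration in place of a fixed gas pressure. On the molar scale the saddle point stands at a 17.4 kcal/mol barrier at ωB97M-V/def2-TZVP//B3LYP-D3(BJ)/def2-SVP in the gas phase, in free energy (low modes after Grimme, 1 M), above the reactant at its lowest located minimum.

Now where the step leads. The path ends with a reaction energy of 7.3 kcal/mol at ωB97M-V/def2-TZVP//B3LYP-D3(BJ)/def2-SVP in the gas phase, in electronic energy, between the minima at the two ends of the path. Its geometry method gives a reaction energy of 13.6 kcal/mol at B3LYP-D3(BJ)/def2-SVP in the gas phase, in electronic energy, between the minima at the two ends of the path. The separated fragments show a reaction energy of 9.0 kcal/mol at ωB97M-V/def2-TZVP//B3LYP-D3(BJ)/def2-SVP in the gas phase, in electronic energy, between the separate, relaxed molecules of the two sides. The blind forecast of -3.0 kcal/mol for the reaction energy in electronic energy between the separate, relaxed molecules of the two sides at ωB97M-V/def2-TZVP//B3LYP-D3(BJ)/def2-SVP in the gas phase came out 12.0 kcal/mol too low.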